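`C[C-:3]=[N+:8]=[C:7](C)C.[CH4:5]`

Look at the two structures with me, and begin where the forecaster began. The forecaster thought that the small molecule has no polarity to offer. It reasoned that everything would therefore have to happen in one cyclic transition state. In that picture C5 would approach C3 while H5 would travel from C5 onto C7. The forecaster pictured the larger molecule pulling the carbon-hydrogen bond apart from both of its carbon ends.

What can you read off the drawings yourself? One molecule carries a formal negative charge on C3 and a formal positive charge on N8, with C7 on the other side of the nitrogen. C7 bears two methyl groups and C3 bears one. The other molecule is a single carbon with four hydrogens. In the product C5-C3 is a new bond, C7-H5 is a new bond, and C5-H5 is lost. To fix the names, partner A is `C[C-:3]=[N+:8]=[C:7](C)C`, which bears C3, C7 and N8, and partner B is `[CH4:5]`, which bears C5 and H5.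

How high would the climb be? The forecaster expected the step as a whole to release a great deal of energy. It reasoned all the same that the barrier should be high. The forecaster argued that C5 has neither a lone pair nor a pi system to steady a partial charge. It reasoned that the bond to H5 would therefore have to stretch a good way before the new bonds pay anything back. The forecaster thought that the methyl groups on C7 would make it harder to accept the hydrogen there. It thought that the methyl group on C3 would get mildly in the way of the carbon-carbon bond. The forecaster judged that a closed-shell molecule should find this bond harder to break than a divalent carbon would.

And the geometry? The forecaster expected the hydrogen to be caught roughly midway in its transit. The breaking bond and the forming bond to H5 should then be of like length. Where on the path would the saddle point lie? The forecaster reasoned that the large release of energy would be balanced by the difficulty of distorting the small molecule, and it concluded that the transition state would be central.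

Now turn to the calculation, geometry first. At the optimised saddle point you find a C7-H5 distance of 1.38 Å at the transition state. On that distance, the forecast of 1.40 Å for C7-H5 was 0.02 Å too long, which counts as a hit. The hydrogen's old bond comes next, and the same structure has a C5-H5 distance of 1.41 Å. The forecast of 1.40 Å for C5-H5 was 0.01 Å too short, which counts as a hit. The two carbons that are to be joined stand at a C5-C3 distance of 2.42 Å. Which atoms move in the imaginary mode? The saddle point has a single imaginary frequency of 1511i cm-1, and of the stretching of the three forming and breaking bonds in the imaginary mode, C5-H5 makes up 52%, while of the stretching of the three forming and breaking bonds in the imaginary mode, C7-H5 makes up 48%.

Before any energy you need the conventions: the level is M06-2X/def2-TZVP//B3LYP-D3(BJ)/def2-SVP in the gas phase and the energies are given in electronic energy, unless something else is named; a barrier is counted from the separated molecules. What does bending each molecule cost? The analysis charges 36.7 kcal/mol of electronic energy to distort partner A into its transition-state shape at B3LYP-D3(BJ)/def2-SVP in the gas phase. For the other molecule it is 28.5 kcal/mol of electronic energy to distort partner B into its transition-state shape at B3LYP-D3(BJ)/def2-SVP in the gas phase. Against these stands an electronic interaction energy of -25.2 kcal/mol between the two distorted partners at the transition state at B3LYP-D3(BJ)/def2-SVP in the gas phase. On the geometry's own level this comes to a 39.9 kcal/mol barrier in electronic energy above the separated molecules at B3LYP-D3(BJ)/def2-SVP in the gas phase. The single-point energy yields a 43.6 kcal/mol barrier in electronic energy above the separated molecules at M06-2X/def2-TZVP//B3LYP-D3(BJ)/def2-SVP in the gas phase. As to this height, the blind forecast of 38.0 kcal/mol for the barrier in electronic energy above the separated molecules at M06-2X/def2-TZVP//B3LYP-D3(BJ)/def2-SVP in the gas phase was 5.6 kcal/mol too low.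

How far have the bonds come by then? One more convention first: bond orders are Wiberg bond orders in the IAO basis and charges are IAO charges, at B3LYP-D3(BJ)/def2-SVP. C5-H5 has made 49% of its change in bond order at the transition state. Turning to the other bond of the hydrogen, C7-H5 has made 49% of its change in bond order, and for the carbon-carbon bond, C5-C3 has made 32% of its change in bond order. On average the three forming and breaking bonds stand at 43% of their change in bond order. Regarding the place of the saddle point on the path, the blind forecast that the transition state would be central holds: the transition state is central.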